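Start with the bonds, and read them off the reaction as drawn: `C/[N:8]=[C:7](\C#N)[N-:5][N+:9]#[C:3]c1ccccc1>>C[n:8]1[c:7](C#N)[n:5][n:9][c:3]1-c1ccccc1`. One bond has to be made, C3-N8, and none is marked to break. Look at the left side. You have an open chain of five atoms, C3, N9, N5, C7 and N8, with a triple bond C3-N9, a formal plus on N9 and a formal minus on N5. The phenyl ring stands on C3, the cyano group on C7 and the methyl group on N8. Join the two ends of the chain, and a ring of five atoms closes.

What else has to change? Draw the product ring with alternating single and double bonds. Then N5-C7 rises to a double bond, C7-N8 drops to a single bond, and C3-N9 goes from a triple to a double bond. As drawn, from left to right, this step is a ring closure of an N-imidoyl nitrile imine to a 4H-1,2,4-triazole.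

The saddle point and the minima on both sides were optimised at B3LYP-D3(BJ)/def2-SVP. Two questions are open now. How high is the barrier to this closure, and how far does that number differ when you take other levels on those same optimised structures? Energies are given in electronic energy at B3LYP-D3(BJ)/def2-SVP in the gas phase and a barrier is counted from the reactant at its lowest located minimum, unless something else is named. The level of the geometries supplies your reference: the calculation has a 6.2 kcal/mol barrier at B3LYP-D3(BJ)/def2-SVP in the gas phase, in electronic energy, above the reactant at its lowest located minimum. For the whole step, it has a reaction energy of -53.0 kcal/mol at B3LYP-D3(BJ)/def2-SVP in the gas phase, in electronic energy, between the reactant and the product, each at its lowest located minimum.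

Now change one thing in the name, the basis set. What does B3LYP-D3(BJ)/6-31G(d) give? The saddle point comes out with a 5.1 kcal/mol barrier at B3LYP-D3(BJ)/6-31G(d)//B3LYP-D3(BJ)/def2-SVP in the gas phase, in electronic energy, above the reactant at its lowest located minimum. The step as a whole comes to a reaction energy of -54.8 kcal/mol at B3LYP-D3(BJ)/6-31G(d)//B3LYP-D3(BJ)/def2-SVP in the gas phase, in electronic energy, between the reactant and the product, each at its lowest located minimum. And the shift? Set against B3LYP-D3(BJ)/def2-SVP, B3LYP-D3(BJ)/6-31G(d)//B3LYP-D3(BJ)/def2-SVP lowers the barrier, counted from the reactant at its lowest located minimum, by 1.1 kcal/mol; both barriers are in electronic energy in the gas phase.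

Next, keep that basis set and strike the dispersion term from the name. What do you get from B3LYP/6-31G(d)? You read off a 6.8 kcal/mol barrier at B3LYP/6-31G(d)//B3LYP-D3(BJ)/def2-SVP in the gas phase, in electronic energy, above the reactant at its lowest located minimum. Across the step, you have a reaction energy of -51.7 kcal/mol at B3LYP/6-31G(d)//B3LYP-D3(BJ)/def2-SVP in the gas phase, in electronic energy, between the reactant and the product, each at its lowest located minimum. Again, take the shift against your reference. Set against B3LYP-D3(BJ)/def2-SVP, B3LYP/6-31G(d)//B3LYP-D3(BJ)/def2-SVP moves the barrier, counted from the reactant at its lowest located minimum, by 0.6 kcal/mol: the two values count as about the same; both barriers are in electronic energy in the gas phase.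

One name remains, and it brings another functional and another basis set at once: ωB97M-V/def2-TZVP. How high is the saddle point there? Single points on the optimised structures yield a 5.2 kcal/mol barrier at ωB97M-V/def2-TZVP//B3LYP-D3(BJ)/def2-SVP in the gas phase, in electronic energy, above the reactant at its lowest located minimum. For reactant to product, the answer is a reaction energy of -60.2 kcal/mol at ωB97M-V/def2-TZVP//B3LYP-D3(BJ)/def2-SVP in the gas phase, in electronic energy, between the reactant and the product, each at its lowest located minimum. Last comes the shift for this name. Set against B3LYP-D3(BJ)/def2-SVP, ωB97M-V/def2-TZVP//B3LYP-D3(BJ)/def2-SVP moves the barrier, counted from the reactant at its lowest located minimum, by 1.0 kcal/mol: the two values count as about the same; both barriers are in electronic energy in the gas phase.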